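Which bonds does the step `C[Si-:6](C)[S@@H+:5]C1(c2c(F)c(F)c(F)c(F)c2F)CC1>>C[SiH:6](C)[S:5]C1(c2c(F)c(F)c(F)c(F)c2F)CC1` make and break, what stands on its two sides, and what is its reaction energy? The bond to be made is Si6-H5, and the bond to be broken is S5-H5. The reactant is `C[Si-:6](C)[SH+:5]C1(c2c(F)c(F)c(F)c(F)c2F)CC1` and the product is `C[SiH:6](C)[S:5]C1(c2c(F)c(F)c(F)c(F)c2F)CC1`. As drawn, from left to right, this step is a shift of a hydrogen from sulfur to silicon in the Lewis adduct of a silylene with a single thiol molecule, the second half of the insertion into the S-H bond, computed in the gas phase. The silylene part of the adduct is Si6 with two methyl groups. The thiol part is S5 with H5 and a carbon of a cyclopropane ring, and that ring carbon also bears a pentafluorophenyl group. As drawn, Si6 has a formal negative charge and three bonds, and S5 has a formal positive charge and three bonds; the two formal charges cancel, and the adduct is neutral overall. S5 has H5 as its one hydrogen atom, and Si6 has no hydrogen atom in the adduct. The product is a neutral silane with a sulfur substituent: Si6 has four bonds, one of them the new Si6-H5, and S5 has two bonds, with S5-H5 gone. Neither atom has a formal charge in the product. The two sides hold the same atoms, and the two structures are isomers. A reaction energy here is the product side's energy less the reactant side's, taken between the reactant and the product, each at its lowest located minimum; everything here is at B3LYP-D3(BJ)/def2-SVP in the gas phase, the geometries and harmonic frequencies too; throughout this class one molecule becomes another. This step's reaction energy is -53.9 kcal/mol in electronic energy and -53.3 kcal/mol with zero-point energy: a correction of +0.6 kcal/mol. With the count of molecules unchanged no vibration is won from free motion or lost to it; each vibration holds zero-point energy even at absolute zero, and the correction comes from how stiff the vibrations are on either side. For the 17,607 computed steps of whatever class in which one molecule becomes another, the largest with 26 non-hydrogen atoms, 0.0 kcal/mol is the median correction, and from -0.9 kcal/mol to +1.9 kcal/mol lie four in five; where no class is known, the rule by the count of molecules adds nothing to the electronic reaction energy; keep a margin of 1.9 kcal/mol. For the 141 steps counted in this class alone the correction has a median of +0.8 kcal/mol and spans +0.7 kcal/mol to +1.0 kcal/mol in four cases of five; this step's own correction lies under that range. With the class known, add 0.8 kcal/mol to a further step's electronic reaction energy to get the one with zero-point energy, with a margin of 0.2 kcal/mol, that range's farthest reach from its median, which covers at least four in five of the counted steps; such a margin covers the correction alone and says nothing of how accurate either reaction energy is. This step by the count of molecules: -53.9 kcal/mol unchanged, against -53.3 kcal/mol from the calculation, a gap of 0.6 kcal/mol, inside the count's margin of 1.9 kcal/mol. The class's rule, worked likewise: -53.9 kcal/mol plus 0.8 kcal/mol gives -53.1 kcal/mol, and that lies 0.2 kcal/mol from the computed -53.3 kcal/mol, inside the class's margin of 0.2 kcal/mol; on this step the class's rule is the closer of the two; since the class's margin is the longer side of the class's range, a step beyond the end nearer the median can still lie inside that margin.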